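What do people mean by "the barrier" of this step, when the figures quoted for one saddle point differ?

Start with the bonds to be made: in `Fc1cccc([N:4]=[N+:9]=[N-:8])c1.COC[C:1]#[CH:6]>>COC[c:1]1[n:8][n:9][n:4](-c2cccc(F)c2)[cH:6]1`, N4-C6 and N8-C1 form. N4 is the azide nitrogen that carries the fluorophenyl ring, and N8 is the terminal nitrogen at the other end of the azide chain, with N9 between them. On the alkyne, C1 carries the methoxymethyl group and C6 carries the hydrogen. Each azide end takes one alkyne carbon, so a ring closes. The product has a five-membered ring of three nitrogens and two carbons.

The step drawn here, read from left to right, is a 1,3-dipolar cycloaddition of an azide to an alkyne.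

That leaves several questions open. How high is the saddle point between these two molecules and the product? Does the figure stay put when the energy is worked out by another method on the very same geometries? What happens to it when a continuum around the molecules enters the calculation? And how far down does the step end?

Let us fix the terms: unless something else is named, an energy here is an electronic energy at ωB97M-V/def2-TZVP on geometries from B3LYP-D3(BJ)/def2-SVP in the gas phase and a barrier is counted from the separated molecules. Our reference figure for the step is a barrier of 18.7 kcal/mol at ωB97M-V/def2-TZVP//B3LYP-D3(BJ)/def2-SVP in the gas phase, in electronic energy, above the separated molecules. It is one correct answer to your question, and there are others for the same saddle point.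

Now leave every atom where it is and change only the way the energy is evaluated on those structures. Keeping the structures of the saddle point and of the minima on both sides as B3LYP-D3(BJ)/def2-SVP gave them, the barrier in electronic energy above the separated molecules in the gas phase is 12.8 kcal/mol at B3LYP-D3(BJ)/def2-SVP, 11.4 kcal/mol at B3LYP-D3(BJ)/6-31G(d), 17.1 kcal/mol at ωB97X-D/def2-SVP, 20.7 kcal/mol at ωB97X-D/def2-TZVP and 18.7 kcal/mol at ωB97M-V/def2-TZVP. Five figures, then, for one saddle point. Each can also be read against the method that produced the geometries, and it pays to take those comparisons one at a time.

To begin, going from B3LYP-D3(BJ)/def2-SVP to B3LYP-D3(BJ)/6-31G(d)//B3LYP-D3(BJ)/def2-SVP, in electronic energy in the gas phase, lowers the barrier, counted from the separated molecules, by 1.4 kcal/mol. Next, going from B3LYP-D3(BJ)/def2-SVP to ωB97X-D/def2-SVP//B3LYP-D3(BJ)/def2-SVP, in electronic energy in the gas phase, raises the barrier, counted from the separated molecules, by 4.3 kcal/mol. Then, going from B3LYP-D3(BJ)/def2-SVP to ωB97X-D/def2-TZVP//B3LYP-D3(BJ)/def2-SVP, in electronic energy in the gas phase, raises the barrier, counted from the separated molecules, by 7.9 kcal/mol. In all of these the structure of the saddle point stayed put, and only the number attached to it moved.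

One more setting remains: the surroundings. Take the four cases in turn. With the first, the barrier, counted from the separated molecules, rises by 1.7 kcal/mol on the way from the gas phase into a conductor-like polarizable continuum model of acetonitrile, at B3LYP-D3(BJ)/def2-SVP, in electronic energy. With the second, the barrier, counted from the separated molecules, moves by 0.5 kcal/mol on the way from the gas phase into the SMD (solvation model based on density) continuum model of acetonitrile, at B3LYP-D3(BJ)/def2-SVP, in electronic energy: the two values count as about the same. With the third, the barrier, counted from the separated molecules, moves by 1.0 kcal/mol on the way from the gas phase into a conductor-like polarizable continuum model of toluene, at B3LYP-D3(BJ)/def2-SVP, in electronic energy: the two values count as about the same. With the fourth, the barrier, counted from the separated molecules, moves by 0.3 kcal/mol on the way from the gas phase into the SMD (solvation model based on density) continuum model of toluene, at B3LYP-D3(BJ)/def2-SVP, in electronic energy: the two values count as about the same.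

Where does the step lead, once past the saddle point? The path reaches the ring drawn on the right of the reaction. It has a -66.8 kcal/mol reaction energy at B3LYP-D3(BJ)/def2-SVP in the gas phase, in electronic energy, between the minima at the two ends of the path. The step has a -68.4 kcal/mol reaction energy at ωB97M-V/def2-TZVP//B3LYP-D3(BJ)/def2-SVP in the gas phase, in electronic energy, between the minima at the two ends of the path.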